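`C[C:7](=[CH2:2])[C:9](F)=[CH2:1].C[CH:3]=[O:4]`

Could you take me through this step atom by atom, starting from the molecules on each side?

Start with the ring of six atoms in which the bonds change: C1, C9, C7, C2, C3 and O4. Here is the step as drawn: `C[C:7](=[CH2:2])[C:9](F)=[CH2:1].C[CH:3]=[O:4]>>C[C:7]1=[C:9](F)[CH2:1][O:4][C@H:3](C)[CH2:2]1`

As drawn, from left to right, this step is a hetero-Diels-Alder reaction of a diene with a heterodienophile.

On the left, the diene `[CH2:2]=[C:7](C)[C:9](=[CH2:1])F` has its two double bonds at C9-C1 and C2-C7, joined through C7-C9, with a fluorine on C9 and a methyl group on C7. Beside it, the heterodienophile `C[CH:3]=[O:4]` is acetaldehyde, with a methyl group on C3 of its double bond C3-O4. On the right stands one molecule, the product `C[C:7]1=[C:9](F)[CH2:1][O:4][C@H:3](C)[CH2:2]1`, a six-membered ring with one oxygen in it. Two bonds are new: C2-C3 forms, and C1-O4 forms. C9-C1, C2-C7 and C3-O4 each drop to a single bond, while C7-C9 rises to a double bond. C3 is drawn as a stereocentre of one definite configuration in the product.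

The class is one in which two molecules become one; both reaction energies are differences between the separate, relaxed molecules of the two sides, product side less reactant side; energies, geometries and harmonic frequencies alike come from B3LYP-D3(BJ)/def2-SVP, gas phase; each species counts as an ideal gas at 1 atm, 298.15 K. This step has an electronic reaction energy of -26.4 kcal/mol; in free energy it stands at -7.6 kcal/mol: a correction of +18.8 kcal/mol. Two molecules end as one, so free motion has turned into vibration: the entropy term alone comes to +14.7 kcal/mol; zero-point energy and thermal enthalpy make up the other +4.1 kcal/mol of the correction. Whatever the class, over 22,021 computed steps in which two molecules become one, the largest with 28 non-hydrogen atoms, the median correction is +18.1 kcal/mol, four in five from +16.1 kcal/mol to +19.7 kcal/mol; for a similar step of a class not counted here: add 18.1 kcal/mol to its electronic reaction energy; margin 2.0 kcal/mol. That margin comes from the classes counted, most of them cycloadditions, and does not hold for every class: many steps that join two molecules add only about 15 kcal/mol. The 648 steps counted for this class have their median correction at +18.7 kcal/mol, and four in five of the corrections lie between +17.1 kcal/mol and +19.4 kcal/mol; the step told here stands inside that range. For a further step of the class: add 18.7 kcal/mol to its electronic reaction energy to obtain the one in free energy; margin 1.6 kcal/mol (how far that range reaches from its median); such a margin covers the correction alone and says nothing of how accurate either reaction energy is. For this step the coarser estimate is -8.3 kcal/mol, the computed value -7.6 kcal/mol: 0.7 kcal/mol away, inside the coarser rule's margin of 2.0 kcal/mol. The class's rule, worked likewise: -26.4 kcal/mol plus 18.7 kcal/mol gives -7.7 kcal/mol, 0.1 kcal/mol from the computed -7.6 kcal/mol, inside the class's margin of 1.6 kcal/mol; of the two the class's rule lands nearer.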